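A: In `C/[C:6]([CH3:4])=[CH:5]/[CH:8]=[CH:7]\C=C\c1ccccc1>>C[C:6](=[CH2:4])/[CH:5]=[CH:8]\[CH2:7]/C=C/c1ccccc1` the bond to make is H4-C7 and the bond to break is H4-C4.

B: What about the carbon chain between those two ends?

A: C4-C6 rises to a double bond, C5-C8 rises to a double bond, C6-C5 drops to a single bond and C8-C7 drops to a single bond. As drawn, from left to right, this step is a [1,5]-sigmatropic hydrogen shift.

B: So H4 leaves a methyl group on C6 and arrives at C7, at the far end of the chain C4, C6, C5, C8, C7. The second methyl group on C6 stays as it is, and so do the phenyl ring and the alkene beside C7. What remains open? How high is the climb, and from which starting point is it counted? Does the number stay put when the level of theory changes, or when a continuum surrounds the molecule?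

A: What follows is electronic energy at ωB97M-V/def2-TZVP on geometries from B3LYP-D3(BJ)/def2-SVP in the gas phase wherever nothing else is named, with each barrier counted from the reactant at its lowest located minimum. The calculation finds a 44.4 kcal/mol barrier in electronic energy above the reactant at its lowest located minimum at ωB97M-V/def2-TZVP//B3LYP-D3(BJ)/def2-SVP in the gas phase.

B: The path also has a minimum at its reactant end. Does that serve as a starting point of its own?

A: It does. The same saddle point has a 39.3 kcal/mol barrier in electronic energy above the minimum at the reactant end of the path at ωB97M-V/def2-TZVP//B3LYP-D3(BJ)/def2-SVP in the gas phase.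

B: Same saddle point, same geometries: what do other levels give?

A: With the saddle point and the minima on both sides kept as optimised at B3LYP-D3(BJ)/def2-SVP, the barrier in electronic energy above the reactant at its lowest located minimum in the gas phase comes to 43.3 kcal/mol at B3LYP-D3(BJ)/def2-SVP, 47.6 kcal/mol at B3LYP/6-31G(d), 44.6 kcal/mol at B3LYP-D3(BJ)/def2-TZVP, 41.4 kcal/mol at PBE0-D3(BJ)/def2-SVP and 44.4 kcal/mol at ωB97M-V/def2-TZVP.

B: How far does each one stand from the level of the geometries?

A: In the first comparison, set against B3LYP-D3(BJ)/def2-SVP, B3LYP/6-31G(d)//B3LYP-D3(BJ)/def2-SVP raises the barrier, counted from the reactant at its lowest located minimum, by 4.3 kcal/mol, both in electronic energy in the gas phase. Next, set against B3LYP-D3(BJ)/def2-SVP, B3LYP-D3(BJ)/def2-TZVP//B3LYP-D3(BJ)/def2-SVP raises the barrier, counted from the reactant at its lowest located minimum, by 1.3 kcal/mol, both in electronic energy in the gas phase. Then, set against B3LYP-D3(BJ)/def2-SVP, PBE0-D3(BJ)/def2-SVP//B3LYP-D3(BJ)/def2-SVP lowers the barrier, counted from the reactant at its lowest located minimum, by 1.9 kcal/mol, both in electronic energy in the gas phase.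

B: And with a continuum around the molecule?

A: Three cases are at hand. For the first, going from the gas phase to the SMD (solvation model based on density) continuum model of acetonitrile at B3LYP-D3(BJ)/def2-SVP, in electronic energy, raises the barrier, counted from the reactant at its lowest located minimum, by 1.4 kcal/mol. For the second, going from the gas phase to a conductor-like polarizable continuum model of toluene at B3LYP-D3(BJ)/def2-SVP, in electronic energy, moves the barrier, counted from the reactant at its lowest located minimum, by 0.6 kcal/mol, which counts as about the same. For the third, going from the gas phase to the SMD (solvation model based on density) continuum model of toluene at B3LYP-D3(BJ)/def2-SVP, in electronic energy, moves the barrier, counted from the reactant at its lowest located minimum, by 0.8 kcal/mol, which counts as about the same.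

B: Where does the step lead?

A: The path shows a reaction energy in electronic energy between the minima at the two ends of the path at B3LYP-D3(BJ)/def2-SVP in the gas phase that comes to 6.0 kcal/mol. The path also shows a reaction energy in electronic energy between the minima at the two ends of the path at ωB97M-V/def2-TZVP//B3LYP-D3(BJ)/def2-SVP in the gas phase that comes to 2.6 kcal/mol.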